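The forecaster could see the two drawn molecules, the list of bonds that change, the exo shape of the approach and the kind of number that was asked for. It could see no energy, no length and no bond order. Partner A is `[CH2:2]=[CH:4][C:6](=[CH2:8])F`, which bears C2, C4, C6 and C8, and partner B is `O=C1C=CC(=O)[C:5](Cl)=[CH:9]1`, which bears C5 and C9. In the labelled form the step is `F[C:6]([CH:4]=[CH2:2])=[CH2:8].O=C1C=CC(=O)[CH:9]=[C:5]1Cl>>O=C1C=CC(=O)[C@@H:9]2[CH2:8][C:6](F)=[CH:4][CH2:2][C@:5]12Cl`.

What must happen can be read off the drawing. C2-C5 forms and C8-C9 forms, and the reacting atoms make a ring of six atoms at the transition state. C2-C4 drops to a single bond, C6-C8 drops to a single bond and C5-C9 drops to a single bond, while C4-C6 rises to a double bond. The fluorine stands on C6, the chlorine on C5, and C5 carries no hydrogen in the product.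

How high would the barrier be? The forecaster reasoned that the two carbonyl groups and the chlorine pull density out of the C5-C9 double bond, so that partner A should give electrons and partner B should take them. It thought that the fluorine on C6 would change partner A hardly at all. The forecaster expected the barrier of an ordinary addition of this kind, pushed up somewhat by the exo approach and by the fully substituted carbon C5.

How long would the two new bonds be at the saddle point? The forecaster argued that C5, with its chlorine, should be the harder end to reach, and that C9 should be the more electrophilic end. It therefore expected C8-C9 to be the shorter of the two contacts and C2-C5 the longer one.

Where on the way would the saddle point lie? The forecaster expected a central geometry, midway between the reactants and the product.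

Now the computed geometry, one bond at a time. The optimised saddle point has a C2-C5 distance of 2.36 Å at the transition state, against a C2-C5 distance of 1.54 Å at the product end of the path. On this contact, the blind forecast of 2.45 Å for C2-C5 at the transition state was 0.09 Å too long, which counts as a hit.

The other end of the ring comes next. Here the calculation finds a C8-C9 distance of 2.13 Å, and the finished bond shows a C8-C9 distance of 1.53 Å at the product end of the path. The blind forecast of 2.15 Å for C8-C9 at the transition state was 0.02 Å too long, which counts as a hit.

The climb is the next question, and it needs a convention: barriers are counted from the separated molecules; unless something else is named they are given in electronic energy, in the gas phase, at ωB97M-V/def2-TZVP//B3LYP-D3(BJ)/def2-SVP. The path computed for this step runs through the exo saddle point, though the endo one is lower in energy. At the level of the geometry itself, the 22.0 kcal/mol of electronic energy to distort partner A, the 12.5 kcal/mol of electronic energy to distort partner B and the electronic interaction energy of -22.1 kcal/mol between them add up to the barrier of 12.4 kcal/mol in electronic energy above the separated molecules at B3LYP-D3(BJ)/def2-SVP in the gas phase. With the energy refined on that same geometry, the step has an 18.8 kcal/mol barrier in electronic energy above the separated molecules at ωB97M-V/def2-TZVP//B3LYP-D3(BJ)/def2-SVP in the gas phase. As to the height, the blind forecast of 16.5 kcal/mol for the barrier in electronic energy above the separated molecules at ωB97M-V/def2-TZVP//B3LYP-D3(BJ)/def2-SVP in the gas phase was 2.3 kcal/mol too low.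

What remains is how far the bonds have come at the saddle point. A word on the measure: by bond order is meant the Wiberg bond order in the IAO basis, by charge the IAO charge, at B3LYP-D3(BJ)/def2-SVP. For the contact at the chlorinated carbon, C2-C5 has covered 30% of the way to its product bond order at the transition state. For its partner, C8-C9 has covered 43% of the way to its product bond order. Over both, the two forming bonds have made 36% of their change in bond order on average. Regarding the place of the saddle point on the path, the blind forecast that the transition state would be central does not hold: this is an early transition state.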